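Which bonds have to be made and which broken here, label by label? Read them off the reaction as drawn: `FC(F)(F)[C:6]#[N+:7][O-:9].N#CC[N:5]=[CH2:2]>>N#CC[N:5]1[C:6](C(F)(F)F)=[N:7][O:9][CH2:2]1`. The step drawn here, read from left to right, is a 1,3-dipolar cycloaddition of a nitrile oxide to an imine. Two new bonds stand on the product side, C6-N5 and O9-C2. And what is gone? The double bond N5-C2 of the imine drops to a single bond, and the triple bond C6-N7 of the nitrile oxide is drawn as a double bond on the right. Now look at each molecule in turn. In the nitrile oxide, C6 carries a trifluoromethyl group, N7 bears a formal positive charge, and O9, bonded to N7, bears a formal negative charge. In the imine, C2 is a methylene end, and N5 carries a cyanomethyl group. What do you find on the right? You find one molecule with no formal charges, a five-membered ring running N5, C6, N7, O9, C2 and back to N5. And at the reacting atoms? C2 stands between N5 and O9 with its two hydrogens, and N5 has three single bonds.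

All energies are electronic energies in the gas phase; a reaction energy is the difference between the separate, relaxed molecules of the two sides; one set of geometries, optimised at B3LYP-D3(BJ)/def2-SVP, serves both levels. The reaction energy of this step is -45.2 kcal/mol at M06-2X/def2-TZVP, -46.8 kcal/mol at ωB97M-V/def2-TZVP; that is a shift of -1.6 kcal/mol. Over 74 counted steps of this class, the shift has a median of -2.8 kcal/mol, eight of ten from -3.5 kcal/mol to -1.8 kcal/mol; this step is among those counted and lies over that span. For a further step in this class, the class's rule gives its reaction energy at ωB97M-V/def2-TZVP as the one at M06-2X/def2-TZVP less 2.8 kcal/mol, give or take 1.0 kcal/mol, as far as that span reaches from the median; what the margin covers is the shift's spread among the counted steps, not the error of either level. This step by the rule: -45.2 kcal/mol less 2.8 kcal/mol comes to -48.0 kcal/mol, against -46.8 kcal/mol at ωB97M-V/def2-TZVP, a gap of 1.2 kcal/mol, outside the margin.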